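How far, and which way, is the barrier of the step `C[CH2:7][C:4](O)(O)[C@@H:1](C)[O:6]O>>C[CH2:7][C@@H:1](C)[C:4](O)(O)[O:6]O` corrected, and what margin belongs to a further step of the same class? The ring of atoms in which the bonds change holds four atoms at the saddle point: C1, C7, C4 and O6. What changes in this step is this: a carbon-carbon bond forms, a carbon-oxygen bond forms, a carbon-carbon bond breaks and a carbon-oxygen bond breaks; the class of this step holds steps that start from one molecule, taken from two public data sets and computed anew, that share one pattern of such changes with it. For the class it counts which bonds change and which of them share an atom, nothing else in the molecule; no member has more than 10 non-hydrogen atoms. The reactant is an open chain of five carbons, with C1 and C4 as directly bonded neighbours in it. C4 carries no hydrogen: it bears two hydroxyl groups and an ethyl group, attached through its methylene carbon C7. C7 carries two hydrogens and the terminal methyl group. C1 is the stereocentre of the reactant, with one hydrogen, a methyl group and a hydroperoxy group, attached through O6. O6 links C1 to the second oxygen of that group, which ends in a hydrogen. Two bonds break: C4-C7 breaks, which takes the ethyl group from C4, and C1-O6 breaks, which takes the hydroperoxy group from C1. The product has the new bonds C1-C7 and C4-O6: C1 now bears the ethyl group beside its methyl group and its hydrogen, and C4 bears the hydroperoxy group beside its two hydroxyl groups. Measured from the minimum at the reactant end of the path, the two barriers share one level, B3LYP-D3(BJ)/def2-SVP, which also gave geometries and harmonic frequencies; the gas counts as ideal, 1 atm, 298.15 K; in this class one molecule passes through the saddle point. To reach a free energy of activation the electronic barrier is corrected for zero-point energy, for thermal enthalpy and, through minus the temperature times its change, for entropy. This step's barrier goes from 80.5 kcal/mol in electronic energy to 75.5 kcal/mol in free energy: by -5.0 kcal/mol. Taken alone the entropy term amounts to -1.2 kcal/mol; with one molecule, translation is kept and rotation nearly so, and what changes is vibration. Over 92 counted steps of the class: a median correction of -4.9 kcal/mol, -6.5 kcal/mol to -2.4 kcal/mol for four in five; this step's correction lies inside that range. To estimate a further step of this class, take 4.9 kcal/mol off its electronic barrier and expect to be within 2.5 kcal/mol, as for at least four in five counted steps. 80.5 kcal/mol less 4.9 kcal/mol leaves 75.6 kcal/mol; computed: 75.5 kcal/mol; the gap, 0.1 kcal/mol, lies inside the margin.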